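How far along its path does the saddle point lie when `Brc1ccc([C:2](=[CH2:5])[N-:3][N+:4]#[C:6]c2ccccc2)cc1>>Brc1ccc([C:2]2=[N:3][N:4]=[C:6](c3ccccc3)[CH2:5]2)cc1` closes its ring, and does this step stand with others of its kind?

Start with the bonds, and take them by their labels. C6-C5 is the one bond that has to be made, and it joins the two ends of a chain. The step drawn here, read from left to right, is a 1,5-electrocyclisation of an N-vinyl nitrile imine.

Now look at what stands on the left. The molecule `[CH2:5]=[C:2]([N-:3][N+:4]#[C:6]c1ccccc1)c1ccc(Br)cc1` is an open chain of five atoms in a row: C5, C2, N3, N4, C6. C5 is a methylene end, joined by a double bond to C2. C2 carries a para-bromophenyl group and is bonded to N3. N3 bears a formal negative charge and is bonded to N4, which bears a formal positive charge. N4 is joined by a triple bond to C6, and C6 carries a plain phenyl group.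

On the right stands `Brc1ccc([C:2]2=[N:3][N:4]=[C:6](c3ccccc3)[CH2:5]2)cc1`, neutral as drawn, with a five-membered ring. Going round that ring you meet C2, N3, N4, C6 and C5. The two are isomers: one molecule goes in, one comes out, every atom on the left is found on the right, and no hydrogen changes its place.

Nothing is broken outright in this step. The remaining changes are changes of bond order. C2-C5 drops to a single bond. N3-C2 rises to a double bond. C6-N4, a triple bond on the left, stands as a double bond on the right. The formal charges on N3 and N4 are gone in the product, and the two nitrogens remain neighbours in the ring.

The substituents stay where they were: the para-bromophenyl group on C2, the phenyl group on C6. C5, the methylene end on the left, is the carbon that C6 reaches, and in the product it stands between C2 and C6 with its two hydrogens.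

A bond's progress is the share made of its change in Wiberg bond order from end to end of the path; the energies, electronic, in the gas phase, at B3LYP-D3(BJ)/def2-SVP, count from the minimum at the reactant end of the path. The step has a barrier of 16.1 kcal/mol and a reaction energy of -42.1 kcal/mol. At the saddle point C6-C5 measures 2.42 Å (bond order 0.31). There the forming bond has come 26% of its way; in its class, 104 steps computed alike, the median is 26% and eight of ten lie between 25% and 28%: this step lies at that median. Up to a reaction energy of -39.9 kcal/mol, their median, these steps make up the more downhill half, with saddle points at a median of 26%; the other half at 27%: within a point of each other: in this class the two halves do not part; this step is of the more downhill half. Three classes computed alike, in the order of their median reaction energies, each with that median and with the median of how far the bonds have come at its saddle points: this step's class, 104 steps: -39.9 kcal/mol, 26%; a 1,3-dipolar cycloaddition of a nitrone to a thiocarbonyl group, 32 steps: -15.2 kcal/mol, 34%; a selenoxide syn elimination, 73 steps: -6.7 kcal/mol, 46%. On a next step of this step's class allow for 2 points to either side of the class's median: eight of ten or more of its steps lie within that. On the same geometries the more reliable ωB97M-V/def2-TZVP gives this step a reaction energy of -52.3 kcal/mol. At ωB97M-V/def2-TZVP the median reaction energy for this step's class would be about -51 kcal/mol in place of -39.9 kcal/mol.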